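In `COC[C@H]1C[C@@:1]2(C(=O)OC)[CH:8]=[CH:4][C@@H:9]1[O:7][C:2]2=O>>COC[C@H]1C[C:1](C(=O)OC)=[CH:8][CH:4]=[CH:9]1.O=[C:2]=[O:7]`, the bonds that have to be broken are C1-C2 and C9-O7, and no bond has to be made between atoms that start apart. The step drawn here, read from left to right, is a retro-Diels-Alder loss of carbon dioxide from the bicyclic adduct of a 2-pyrone and an alkene.

What is the starting molecule? It is a bridged bicycle with C1 and C9 as its bridgeheads. Three bridges of two atoms each run between them. One holds C8 and C4, joined by a double bond. One holds C2 and O7, with C2 bonded to C1 and O7 bonded to C9. The third holds a methylene carbon, bonded to C1, and a methine carbon, bonded to C9. C2 also carries a carbonyl oxygen.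

What sits on and next to the reacting atoms? C1 bears a methyl ester group, attached through its carbonyl carbon, and has no hydrogen. C9 bears one hydrogen, and C8 and C4 bear one hydrogen each. The methine carbon next to C9 carries a methoxymethyl group. One bridgehead thus has the ester group directly on it, while the other has the methoxymethyl group on its neighbour.

Where do C2 and O7 go? Both leave as one molecule, `O=[C:2]=[O:7]`. O7-C2 rises to a double bond, and C2 keeps its carbonyl oxygen, so the small molecule ends with two carbon-oxygen double bonds.

What remains of the bicycle? The atoms C1, C8, C4 and C9, with the methine and methylene carbons, stay bonded in a six-membered carbon ring, and this ring is `COC[C@@H]1[CH:9]=[CH:4][CH:8]=[C:1](C(=O)OC)C1` with its two substituents. C8-C4 drops to a single bond. C1-C8 rises to a double bond, and C4-C9 rises to a double bond. The ring now holds two double bonds linked through C8-C4.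

Where do the substituents end up? The ester group stays on C1, now at one end of the diene. C9, at the other end, bears its hydrogen and stands next to the methine carbon. The ester group and the methoxymethyl group pass through the step with their own bonds as drawn.

What becomes of the stereocentres? C1 and C9 are stereocentres in the starting molecule, and neither is one in `COC[C@@H]1C=CC=C(C(=O)OC)C1`. The methine carbon with the methoxymethyl group remains one.

At B3LYP-D3(BJ)/def2-SVP in the gas phase: electronic energies, counted from the minimum at the reactant end of the path; a bond's progress is the share made of its change in Wiberg bond order between the path's two ends. 28.8 kcal/mol is the barrier, -14.3 kcal/mol the reaction energy. The saddle point in numbers: C1-C2 1.84 Å (bond order 0.54) and C9-O7 2.12 Å (bond order 0.29).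

54%: so far, on the mean, the two breaking bonds have come at the saddle point; over 246 steps of the class, computed alike, the median is 54%, and the middle eight tenths run from 53% to 55%: this step lies at that median. Up to a reaction energy of -9.5 kcal/mol, their median, these steps make up the more downhill half, with saddle points at a median of 54%; the other half at 54%: within a point of each other: in this class the two halves do not part; this step is of the more downhill half. Over 167 classes computed alike the classes' saddle points lie at a median of 26% in the most downhill third of the classes, by their median reaction energies (-107.9 kcal/mol to -35.0 kcal/mol), of 39% in the middle third and of 51% in the third at the uphill end (-7.8 kcal/mol to +38.4 kcal/mol); this step's class, at -9.5 kcal/mol, stands in the middle third; for related steps textbooks know this direction, the more downhill the earlier the saddle point, as the Hammond postulate. Over the steps of this step's class the bond in C1-C2's place is the further along at the saddle point in 0 of every 100, the one in C9-O7's place in 100; in 0 the two are level or no call can be made; in this step C9-O7 is the further along. In this step's class the bonds have come within one point of the class's median in eight of ten or more of the steps: so much to allow for on a next step of the class. With the geometries unchanged, a better level, ωB97M-V/def2-TZVP, gives this step a barrier of 35.8 kcal/mol and a reaction energy of -9.6 kcal/mol.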